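What could the forecaster see, and what stayed closed to it? It was given the structures, the bonds that change, the level, the medium and the question, and it saw no number of the calculation. The reaction as drawn is `N[C:4](N)=[N:8]O.C[CH:3]=[CH2:2]>>C[C@H:3]1[N:8](O)[C:4](N)(N)[CH2:2]1`. Here partner A is `[CH2:2]=[CH:3]C`, which bears C2 and C3, and partner B is `N[C:4](N)=[N:8]O`, which bears C4 and N8. C2 is the unsubstituted end of the alkene, and C3 carries the methyl group. C4 carries two amino groups and is doubly bonded to N8, which carries a hydroxyl group. C2-C4 and C3-N8 form, C3-C2 drops to a single bond, C4-N8 drops to a single bond, and a ring of four atoms closes.

What should such a closure cost? The forecaster reasoned that a thermal four-center closure has no favorable orbital pathway. It expected the barrier to be high for that reason, and it expected only some relief from the amino groups and the hydroxyl group. The forecaster thought that the four-membered product should be reached through a tight transition state. It pictured a late one, with both forming bonds already advanced and the pi bonds largely broken. Where should the two forming bonds stand at that point? The forecaster argued that the amino groups should make C4 a fair partner for the open end C2. It reasoned that any positive or radical character on the alkene should sit best on the methyl-bearing C3. The forecaster concluded that C2-C4 should be clearly the shorter bond at the transition state, and that C3-N8 should be the longer one.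

Now the calculation, and the height of the transition state needs a convention before it means anything: barriers are counted from the complex of the two partners; unless something else is named they are given in electronic energy, in the gas phase, at ωB97M-V/def2-TZVP//B3LYP-D3(BJ)/def2-SVP. A first answer is a barrier of 55.3 kcal/mol in electronic energy above the separated molecules at B3LYP-D3(BJ)/def2-SVP in the gas phase. What is that figure made of? The 36.2 kcal/mol of electronic energy to distort partner A, the 10.3 kcal/mol of electronic energy to distort partner B and the electronic interaction energy of 8.8 kcal/mol between them add up to the barrier of 55.3 kcal/mol in electronic energy above the separated molecules at B3LYP-D3(BJ)/def2-SVP in the gas phase. Which partner has to deform the more? The electronic distortion energy of partner A at B3LYP-D3(BJ)/def2-SVP in the gas phase, 36.2 kcal/mol, is larger than that of partner B, 10.3 kcal/mol. Now the figure that the question was about: the calculation arrives at a barrier of 61.2 kcal/mol in electronic energy above the complex of the two partners at ωB97M-V/def2-TZVP//B3LYP-D3(BJ)/def2-SVP in the gas phase. The blind forecast of 42.0 kcal/mol for the barrier in electronic energy above the complex of the two partners at ωB97M-V/def2-TZVP//B3LYP-D3(BJ)/def2-SVP in the gas phase lies 19.2 kcal/mol under the calculated value. What does the step as a whole come to? The two ends of the path stand apart by a reaction energy of 3.4 kcal/mol in electronic energy between the minima at the two ends of the path at ωB97M-V/def2-TZVP//B3LYP-D3(BJ)/def2-SVP in the gas phase.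

Next the lengths, one bond at a time. The optimised structure has C2-C4 at 2.50 Å at the transition state. The forecast of 2.05 Å for C2-C4 is 0.45 Å shorter than the calculated value. The other new bond stands at C3-N8 at 1.70 Å. The forecast of 2.35 Å for C3-N8 is 0.65 Å longer than the calculated value. What are these lengths to be held against? The closed ring has C2-C4 at 1.56 Å at the product end of the path and C3-N8 at 1.49 Å.

Lengths are one measure, and a second one needs defining: by bond order is meant the Wiberg bond order in the IAO basis, by charge the IAO charge, at B3LYP-D3(BJ)/def2-SVP. Which way has charge moved between the partners? Partner A has taken up 0.45 e of charge at the transition state, and partner B has given up 0.45 e of charge at the transition state. Which motion carries the system across? The transition state has a single imaginary frequency of 952i cm-1. C2-C4 makes up 53% of the stretching of the two forming bonds in the imaginary mode, and C3-N8 makes up 47% of the stretching of the two forming bonds in the imaginary mode. What is left of the old bonding, and how much of the new is there? The new bonds come with a bond order of 0.12 for C2-C4 at the transition state and a bond order of 0.65 for C3-N8. The two drawn double bonds show a bond order of 1.19 for C3-C2 and a bond order of 1.18 for C4-N8. As a share of the whole change, C2-C4 stands at 13% of its change in bond order, and C3-N8 stands at 68% of its change in bond order. On average the two forming bonds stand at 40% of their change in bond order. That leaves the look of the transition state: the blind forecast that the transition state would be late does not hold: this is a central transition state.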